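Let us start from the groups on the reacting atoms in `[CH3:9][OH:8].FC(F)(F)[C:5](c1ccccc1Cl)=[O:4]>>[CH2:9]=[O:8].FC(F)(F)[C@H:5](c1ccccc1Cl)[OH:4]`. C5 carries the trifluoromethyl group and a phenyl ring with a chlorine next to the point of attachment, and it is double-bonded to O4. C9 is bound to O8 and three hydrogens, one of them H9, and O8 carries H8. As drawn, from left to right, this step is an uncatalysed transfer of two hydrogens from an alcohol to a carbonyl group.

What must change on the board? H9-C9 breaks and H9-C5 forms. O8-H8 breaks and H8-O4 forms. C9-O8 rises to a double bond and C5-O4 drops to a single bond.

Before we open the numbers, let us hear what a forecaster made of these structures. The forecaster reasoned that the trifluoromethyl group would pull strongly on C5 and make it a good acceptor for H9. It judged the alcohol to be a weak hydride donor. The forecaster thought that a transfer with no metal or acid would be intrinsically demanding, and it expected the trifluoromethyl group to trim that barrier somewhat. The forecaster reasoned that taking two hydrogens off the alcohol would be costly. It expected the ketone to pay back less than that cost, and it concluded that the step would run uphill.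

Now we turn to the calculation. For everything that comes, energies are given in electronic energy at ωB97M-V/def2-TZVP//B3LYP-D3(BJ)/def2-SVP in the gas phase, unless something else is named, and a barrier is counted from the separated molecules. We write on the board a barrier of 25.9 kcal/mol in electronic energy above the separated molecules at ωB97M-V/def2-TZVP//B3LYP-D3(BJ)/def2-SVP in the gas phase. The blind forecast of 35.0 kcal/mol for the barrier in electronic energy above the separated molecules at ωB97M-V/def2-TZVP//B3LYP-D3(BJ)/def2-SVP in the gas phase lies 9.1 kcal/mol over the calculated value.

From where do we count, though? The two molecules can stand apart, or they can sit in a complex at the reactant end of the path. From that complex, the calculation has a barrier of 32.2 kcal/mol in electronic energy above the complex of the two partners at ωB97M-V/def2-TZVP//B3LYP-D3(BJ)/def2-SVP in the gas phase. Counted from the complex of the two partners the barrier in electronic energy at B3LYP-D3(BJ)/def2-SVP in the gas phase is 10.1 kcal/mol higher than counted from the separated molecules. One caution: in a basis of this size each partner borrows the other's basis functions once the two are close, which lowers the complex and the transition state by a few kcal/mol against the separated molecules (basis-set superposition).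

Now we keep the structures and vary the method. Keeping the structures of the saddle point and of the minima on both sides as B3LYP-D3(BJ)/def2-SVP gave them, the barrier in electronic energy above the separated molecules in the gas phase is 16.4 kcal/mol at B3LYP-D3(BJ)/def2-SVP, 23.0 kcal/mol at B3LYP-D3(BJ)/def2-TZVP, 14.2 kcal/mol at PBE0-D3(BJ)/def2-SVP, 19.5 kcal/mol at PBE0-D3(BJ)/def2-TZVP and 25.9 kcal/mol at ωB97M-V/def2-TZVP. Take the basis set alone: going from B3LYP-D3(BJ)/def2-SVP to B3LYP-D3(BJ)/def2-TZVP//B3LYP-D3(BJ)/def2-SVP, in electronic energy in the gas phase, raises the barrier, counted from the separated molecules, by 6.6 kcal/mol. Take the functional alone: going from B3LYP-D3(BJ)/def2-SVP to PBE0-D3(BJ)/def2-SVP//B3LYP-D3(BJ)/def2-SVP, in electronic energy in the gas phase, lowers the barrier, counted from the separated molecules, by 2.2 kcal/mol. Change both, and going from B3LYP-D3(BJ)/def2-SVP to PBE0-D3(BJ)/def2-TZVP//B3LYP-D3(BJ)/def2-SVP, in electronic energy in the gas phase, raises the barrier, counted from the separated molecules, by 3.1 kcal/mol.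

Last we bring in a surrounding medium: going from the gas phase to a conductor-like polarizable continuum model of acetonitrile at B3LYP-D3(BJ)/def2-SVP, in electronic energy, raises the barrier, counted from the separated molecules, by 2.8 kcal/mol, and going from the gas phase to the SMD (solvation model based on density) continuum model of acetonitrile at B3LYP-D3(BJ)/def2-SVP, in electronic energy, raises the barrier, counted from the separated molecules, by 2.0 kcal/mol. Toluene comes next: going from the gas phase to a conductor-like polarizable continuum model of toluene at B3LYP-D3(BJ)/def2-SVP, in electronic energy, raises the barrier, counted from the separated molecules, by 1.6 kcal/mol, and going from the gas phase to the SMD (solvation model based on density) continuum model of toluene at B3LYP-D3(BJ)/def2-SVP, in electronic energy, raises the barrier, counted from the separated molecules, by 1.2 kcal/mol.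

Where does the step lead? We note a reaction energy of -3.9 kcal/mol in electronic energy between the minima at the two ends of the path at B3LYP-D3(BJ)/def2-SVP in the gas phase. We add a reaction energy of -4.8 kcal/mol in electronic energy between the minima at the two ends of the path at ωB97M-V/def2-TZVP//B3LYP-D3(BJ)/def2-SVP in the gas phase. We also have a reaction energy of -3.9 kcal/mol in electronic energy between the separate, relaxed molecules of the two sides at ωB97M-V/def2-TZVP//B3LYP-D3(BJ)/def2-SVP in the gas phase. The blind forecast of 3.0 kcal/mol for the reaction energy in electronic energy between the separate, relaxed molecules of the two sides at ωB97M-V/def2-TZVP//B3LYP-D3(BJ)/def2-SVP in the gas phase lies 6.9 kcal/mol over the calculated value.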